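Start with the drawn reaction, `CO[C@H:9]([CH:2]=[CH2:5])[O:8][C:3]#[N:4]>>CO/[CH:9]=[CH:2]/[CH2:5][N:4]=[C:3]=[O:8]`, and with what sits on its reacting atoms. As drawn, from left to right, this step is a [3,3]-sigmatropic rearrangement of an allylic cyanate or thiocyanate to an isocyanate or isothiocyanate.

In the reactant, C9 is the busy carbon. It carries a hydrogen, a methoxy group, the vinyl group made of C2 and C5, and O8, and it is a stereocentre as drawn. O8 is the oxygen of the cyanate group: it links C9 to C3, and C3 is tied to N4 by a triple bond. C2 carries one hydrogen and C5 is a methylene end with two hydrogens, and a double bond joins the two. The methoxy group takes no part in the bond changes, and its oxygen stays on C9 throughout.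

Two chains of three atoms meet at the O8-C9 bond: C9, C2 and C5 on one side, O8, C3 and N4 on the other. The step joins their end atoms. The N4-C5 bond forms and the O8-C9 bond breaks. The other four bonds change order: C3-O8 rises to a double bond, N4-C3 drops to a double bond, C9-C2 rises to a double bond and C2-C5 drops to a single bond. At the saddle point the six reacting atoms form a ring.

The product is an isocyanate whose nitrogen, N4, is new on the methylene carbon C5. C9 is now an alkene carbon bearing the methoxy group and one hydrogen, and it is no longer a stereocentre. The drawn product has the methoxy group and C5 on opposite sides of the new double bond.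

The geometries come from B3LYP-D3(BJ)/def2-SVP; the barriers, electronic energies in the gas phase, count from the reactant at its lowest located minimum. The barrier of this step: 7.5 kcal/mol at B3LYP-D3(BJ)/def2-SVP; 5.4 kcal/mol at B3LYP-D3(BJ)/def2-TZVP; the move, -2.1 kcal/mol. Among the 165 steps of its class computed alike the median move is -2.1 kcal/mol; between -2.6 kcal/mol and -0.8 kcal/mol lie eight of ten: this step lies inside that span. Add the class's median to a barrier at B3LYP-D3(BJ)/def2-SVP: in eight of ten or more of these steps the sum lay within 1.3 kcal/mol of the barrier at B3LYP-D3(BJ)/def2-TZVP; on a next step of the class allow for as much. On this step itself 7.5 kcal/mol with the median added gives 5.4 kcal/mol, 0.0 kcal/mol from the 5.4 kcal/mol at B3LYP-D3(BJ)/def2-TZVP: within that allowance.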